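Start with what the drawing gives. In `C[C:3]#[N+:9][S-:5]` a methyl group sits on C3, C3 is triple-bonded to N9, and N9 carries the terminal S5; the formal charges are positive on N9 and negative on S5. In `[CH:8]#[C:6]OC` a methoxy group sits on C6, a lone hydrogen sits on C8, and C8-C6 is drawn as a triple bond. The product `CO[c:6]1[cH:8][c:3](C)[n:9][s:5]1` is a five-membered ring. That ring holds C3, N9, S5, C6 and C8, with the methyl group on C3, the methoxy group on C6 and the hydrogen on C8. So C3-C8 forms and S5-C6 forms, two new bonds in this step. C3-N9 and C8-C6, drawn triple in the reactants, are ring bonds in the product.

The saddle point and the minima on both sides were optimised at B3LYP-D3(BJ)/def2-SVP; every other level here is a single point on those structures. How high is the barrier, what is the reaction energy, and how far do these numbers differ from level to level?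

The level is B3LYP-D3(BJ)/def2-SVP in the gas phase and the energies are given in electronic energy, unless something else is named; a barrier is counted from the separated molecules. The calculation gives a 7.9 kcal/mol barrier in electronic energy above the separated molecules at B3LYP-D3(BJ)/def2-SVP in the gas phase. For the step from reactants to ring, it finds a -86.5 kcal/mol reaction energy in electronic energy between the separate, relaxed molecules of the two sides at B3LYP-D3(BJ)/def2-SVP in the gas phase.

Now the single points, one level after another. Take B3LYP-D3(BJ)/6-31G(d) next, where the basis set is what changes. This single point gives an 8.0 kcal/mol barrier in electronic energy above the separated molecules at B3LYP-D3(BJ)/6-31G(d)//B3LYP-D3(BJ)/def2-SVP in the gas phase. Set against B3LYP-D3(BJ)/def2-SVP, B3LYP-D3(BJ)/6-31G(d)//B3LYP-D3(BJ)/def2-SVP moves the barrier, counted from the separated molecules, by 0.1 kcal/mol, which counts as about the same, both in electronic energy in the gas phase. The step there has a -88.1 kcal/mol reaction energy in electronic energy between the separate, relaxed molecules of the two sides at B3LYP-D3(BJ)/6-31G(d)//B3LYP-D3(BJ)/def2-SVP in the gas phase.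

On to another functional, with M06-2X/6-31G(d). Here the barrier comes out as an 11.4 kcal/mol barrier in electronic energy above the separated molecules at M06-2X/6-31G(d)//B3LYP-D3(BJ)/def2-SVP in the gas phase. Set against B3LYP-D3(BJ)/def2-SVP, M06-2X/6-31G(d)//B3LYP-D3(BJ)/def2-SVP raises the barrier, counted from the separated molecules, by 3.5 kcal/mol, both in electronic energy in the gas phase. The step there has a -88.7 kcal/mol reaction energy in electronic energy between the separate, relaxed molecules of the two sides at M06-2X/6-31G(d)//B3LYP-D3(BJ)/def2-SVP in the gas phase.

The third functional comes in next, back on the basis set of the geometry. This single point yields a 7.4 kcal/mol barrier in electronic energy above the separated molecules at PBE0-D3(BJ)/def2-SVP//B3LYP-D3(BJ)/def2-SVP in the gas phase. Set against B3LYP-D3(BJ)/def2-SVP, PBE0-D3(BJ)/def2-SVP//B3LYP-D3(BJ)/def2-SVP moves the barrier, counted from the separated molecules, by 0.5 kcal/mol, which counts as about the same, both in electronic energy in the gas phase. For the step, the entry is a -96.4 kcal/mol reaction energy in electronic energy between the separate, relaxed molecules of the two sides at PBE0-D3(BJ)/def2-SVP//B3LYP-D3(BJ)/def2-SVP in the gas phase.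

The final level keeps that functional and changes the basis set. The saddle point there stands at an 8.9 kcal/mol barrier in electronic energy above the separated molecules at PBE0-D3(BJ)/def2-TZVP//B3LYP-D3(BJ)/def2-SVP in the gas phase. The step closes with a -95.9 kcal/mol reaction energy in electronic energy between the separate, relaxed molecules of the two sides at PBE0-D3(BJ)/def2-TZVP//B3LYP-D3(BJ)/def2-SVP in the gas phase.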